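Which bonds change in the step `CO/[C:9](=[N:1]\C)[N-:6][N+:5]#[C:2]c1ccc(Br)cc1>>CO[c:9]1[n:1](C)[c:2](-c2ccc(Br)cc2)[n:5][n:6]1`, and what does the calculation give for it?

The reactant `CO/[C:9](=[N:1]\C)[N-:6][N+:5]#[C:2]c1ccc(Br)cc1` is an open chain of five atoms running from C2 to N1. C2 carries a para-bromophenyl group and is joined by a triple bond to N5, which bears the formal positive charge. N5 is bonded to N6, which bears the formal negative charge, and N6 is bonded to C9. C9 carries a methoxy group and is joined by a double bond to N1, which carries a methyl group. The product is `CO[c:9]1[n:1](C)[c:2](-c2ccc(Br)cc2)[n:5][n:6]1`.

The step drawn here, read from left to right, is a ring closure of an N-imidoyl nitrile imine to a 4H-1,2,4-triazole.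

C2 and N1 are the two ends of the chain, and the one new bond, C2-N1, closes the ring. The new ring has five atoms, three of them nitrogen and two of them carbon. As drawn, the step breaks no bond outright; the other changes are changes of bond order. In the Kekulé form of the product, C9-N1 drops to a single bond, N6-C9 rises to a double bond, and C2-N5 is drawn double. The product bears formal charges on none of its atoms. The new bond joins the carbon bearing the aryl group to the nitrogen bearing the methyl group, and these two substituents stand on neighbouring ring atoms in the product. N1 lies between C2 and C9, the two ring carbons, each of which carries a substituent. N5 and N6 carry no substituent.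

All energies are electronic energies in the gas phase; each reaction energy is taken between the reactant and the product, each at its lowest located minimum; the two levels differ in how the energy is computed, not in the structures: the geometries are those of B3LYP-D3(BJ)/def2-SVP. For this step the calculation gives a reaction energy of -48.4 kcal/mol at B3LYP/def2-SVP and of -51.1 kcal/mol at B3LYP-D3(BJ)/def2-SVP, a shift of -2.7 kcal/mol. Over 65 counted steps of this class, the shift has its median at -2.8 kcal/mol; -3.2 kcal/mol to -1.8 kcal/mol holds eight of ten; this step is among those counted and lies inside that span. For a further step in this class, the estimate of the reaction energy at B3LYP-D3(BJ)/def2-SVP is the value at B3LYP/def2-SVP less 2.8 kcal/mol, with a margin of 1.0 kcal/mol, that span's farthest reach from its median; such a margin covers the move from one level to the other and says nothing of the error left at the second. Worked on this step, -48.4 kcal/mol less 2.8 kcal/mol makes -51.2 kcal/mol, where B3LYP-D3(BJ)/def2-SVP gives -51.1 kcal/mol, 0.1 kcal/mol away, inside the margin; the rule aside, 2.7 kcal/mol separates the value at B3LYP/def2-SVP from the value at B3LYP-D3(BJ)/def2-SVP. With the geometries unchanged, a better level, ωB97M-V/def2-TZVP, gives this step a reaction energy of -59.0 kcal/mol.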